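On the ring of `O=c1o[cH:4][cH:6][cH:1][c:5]1F`, C5 carries the fluorine and stands next to the carbonyl carbon, and C4 is bonded to the ring oxygen. C6 and C1 each carry a hydrogen and link C4 to C5. In `[CH:7]#[C:3]c1ccccn1` the triple bond runs between C3, which bears the pyridyl group at the ring carbon next to nitrogen, and C7, which bears a hydrogen.

The step as drawn is `O=c1o[cH:4][cH:6][cH:1][c:5]1F.c1ccc([C:3]#[CH:7])nc1>>O=C1O[C@H:4]2[CH:6]=[CH:1][C@:5]1(F)[CH:7]=[C:3]2c1ccccn1`. As drawn, from left to right, this step is a Diels-Alder reaction of a 2-pyrone with an alkyne. Two bonds form, C5-C7 and C4-C3. In the drawn product C6 and C1 share a double bond, and so do C7 and C3.

The forecaster reasoned that the ring would have to give up some delocalization to reach the transition state. It expected that loss to keep the barrier above that of a simple open diene. It thought the alkyne would gain little there, so the transition state should sit centrally between the two ends of the path. On the order of the bonds, the forecaster argued that the pyridyl group would pull electron density out of the triple bond and would make C7 the more electrophilic end. The fluorine on C5 was thought to donate into the ring and, probably mistakenly, to activate that end: such donation would enrich C1 and the far end, C4, rather than C5. On the forecaster's reasoning, C5-C7 should then change before C4-C3, which would have to form next to the pyridyl group. The forecaster concluded that both bonds would belong to one continuous path in one stage, with a single transition state and no intermediate.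

Now the calculation. What follows is electronic energy at B3LYP-D3(BJ)/def2-SVP in the gas phase wherever nothing else is named, with each barrier counted from the complex of the two partners. By bond order is meant the Wiberg bond order in the IAO basis.

Where does the transition state lie on the path? The transition state comes at 41% of the stretch of the path in which the bonds change. The blind forecast that the transition state would be central does not hold: judged by how far the bond changes have come at the transition state, 32% on average (under 40% early, over 60% late), the transition state is early; the per cent of the stretch says where it lies on the way, which is another measure.

And how high does it stand? The calculation arrives at a barrier of 24.0 kcal/mol in electronic energy above the complex of the two partners at ωB97M-V/def2-TZVP//B3LYP-D3(BJ)/def2-SVP in the gas phase. Beside it stands a barrier of 21.2 kcal/mol in electronic energy above the complex of the two partners at B3LYP-D3(BJ)/def2-SVP in the gas phase. The blind forecast of 26.0 kcal/mol for the barrier in electronic energy above the complex of the two partners at B3LYP-D3(BJ)/def2-SVP in the gas phase lies 4.8 kcal/mol over the calculated value.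

How do C4-C3 and C5-C7 compare at the transition state? C4-C3 and C5-C7 are about equally far along at the transition state. C5-C7 is half changed at 55% of the stretch of the path in which the bonds change, and C4-C3 is half changed at 51% of that stretch. The blind forecast that C5-C7 would change before C4-C3 along the path stays open: the calculation does not settle it. As for the shape of the path, the forecast that the path would run in one stage holds: along the path the bonds change in one stage.

Back to C5-C7 and C4-C3: at 50% of the stretch of the path in which the bonds change the electronic energy at B3LYP-D3(BJ)/def2-SVP in the gas phase is 19.7 kcal/mol above the complex of the two partners, with C5-C7 at 2.15 Å (bond order 0.43), C4-C3 at 2.09 Å (0.47). Then, with the same two bonds in view, at 96% of that stretch the energy is -18.9 kcal/mol, with C5-C7 at 1.70 Å (bond order 0.89), C4-C3 at 1.60 Å (0.93).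

The point at 96% of that stretch is not the path's end: its energy stands 16.0 kcal/mol above the minimum at the product end of the path. The step has a -34.9 kcal/mol reaction energy in electronic energy between the minima at the two ends of the path at B3LYP-D3(BJ)/def2-SVP in the gas phase.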